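`C/[C:6]([CH3:1])=[C:5](\c1ccco1)[CH:3]=[O:2]`

Start with what the drawing shows, and take nothing else on trust. C6 carries two methyl groups, and C1 is the carbon of one of them. C6 is double-bonded to C5, and C5 carries a furan ring and the aldehyde carbon C3, whose oxygen is O2. The step is written as `C/[C:6]([CH3:1])=[C:5](\c1ccco1)[CH:3]=[O:2]>>C[C:6](=[CH2:1])/[C:5](c1ccco1)=[CH:3]\[OH:2]`.

Which bonds have to change? H1 stands on C1 at the left and on O2 at the right, so H1-C1 breaks and H1-O2 forms. In the drawing, C1-C6 rises to a double bond and C6-C5 drops to a single bond. C5-C3 rises to a double bond and C3-O2 drops to a single bond. The step drawn here, read from left to right, is a [1,5] sigmatropic shift of hydrogen from a methyl group, cis to the carbonyl group, to the oxygen of an enone or enal, giving a dienol.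

What has to be known before any energy means anything? First, where the structures come from: the saddle point and the minima on both sides were optimised at B3LYP-D3(BJ)/def2-SVP, and every other level here is a single point on those structures. Unless something else is named, an energy here is an electronic energy at B3LYP-D3(BJ)/def2-SVP in the gas phase and a barrier is counted from the reactant at its lowest located minimum. How high does the saddle point stand above the reactant? And how much of that number belongs to the level at which it is taken?

Take the second question first, one level at a time. Set against B3LYP-D3(BJ)/def2-SVP, M06-2X/def2-TZVP//B3LYP-D3(BJ)/def2-SVP raises the barrier, counted from the reactant at its lowest located minimum, by 2.7 kcal/mol; both barriers are in electronic energy in the gas phase. What of the next level? Set against B3LYP-D3(BJ)/def2-SVP, PBE0-D3(BJ)/def2-SVP//B3LYP-D3(BJ)/def2-SVP lowers the barrier, counted from the reactant at its lowest located minimum, by 1.7 kcal/mol; both barriers are in electronic energy in the gas phase. The same functional name with another basis set needs its own check. Set against B3LYP-D3(BJ)/def2-SVP, PBE0-D3(BJ)/def2-TZVP//B3LYP-D3(BJ)/def2-SVP moves the barrier, counted from the reactant at its lowest located minimum, by 1.0 kcal/mol: the two values count as about the same; both barriers are in electronic energy in the gas phase. One level remains to be asked. Set against B3LYP-D3(BJ)/def2-SVP, ωB97M-V/def2-TZVP//B3LYP-D3(BJ)/def2-SVP raises the barrier, counted from the reactant at its lowest located minimum, by 3.3 kcal/mol; both barriers are in electronic energy in the gas phase.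

Only now do the barriers themselves come in, in the same order of levels. With the saddle point and the minima on both sides kept as optimised at B3LYP-D3(BJ)/def2-SVP, the barrier in electronic energy above the reactant at its lowest located minimum in the gas phase comes to 25.0 kcal/mol at B3LYP-D3(BJ)/def2-SVP, 27.7 kcal/mol at M06-2X/def2-TZVP, 23.3 kcal/mol at PBE0-D3(BJ)/def2-SVP, 24.0 kcal/mol at PBE0-D3(BJ)/def2-TZVP and 28.3 kcal/mol at ωB97M-V/def2-TZVP.

One question is left: what energy separates the dienol `C=C(C)/C(=C\O)c1ccco1` from the reactant `CC(C)=C(C=O)c1ccco1`? The calculation arrives at a reaction energy that comes to 8.0 kcal/mol between the reactant and the product, each at its lowest located minimum, in electronic energy at B3LYP-D3(BJ)/def2-SVP in the gas phase. Next come a reaction energy that comes to 4.9 kcal/mol between the reactant and the product, each at its lowest located minimum, in electronic energy at M06-2X/def2-TZVP//B3LYP-D3(BJ)/def2-SVP in the gas phase and a reaction energy that comes to 7.3 kcal/mol between the reactant and the product, each at its lowest located minimum, in electronic energy at PBE0-D3(BJ)/def2-SVP//B3LYP-D3(BJ)/def2-SVP in the gas phase. Then come a reaction energy that comes to 6.1 kcal/mol between the reactant and the product, each at its lowest located minimum, in electronic energy at PBE0-D3(BJ)/def2-TZVP//B3LYP-D3(BJ)/def2-SVP in the gas phase and a reaction energy that comes to 6.6 kcal/mol between the reactant and the product, each at its lowest located minimum, in electronic energy at ωB97M-V/def2-TZVP//B3LYP-D3(BJ)/def2-SVP in the gas phase.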